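Question: for the fragmentation `C#[C:4][CH:2](N)[CH2:7][CH:3]=[O:9]>>[O+:9]#[C-:3].N[CH:2]=[CH2:7].C#[CH:4]`, what did a blind forecast say of the barrier and of the transition state, and what does the calculation give?

The forecaster could see the reactant `C#[C:4][CH:2](N)[CH2:7][CH:3]=[O:9]` and the three products, `[O+:9]#[C-:3]`, `N[CH:2]=[CH2:7]` and `C#[CH:4]`. It was also given the list of bonds that change. It saw no energy, no length and no bond order of the calculation.

The drawn structures show the following. C4-H3 forms. C3-H3 breaks, C2-C4 breaks and C7-C3 breaks. The atoms H3, C3, C7, C2 and C4 make up a ring of five atoms at the transition state. One molecule stands on the reactant side and three molecules on the product side.

The forecaster reasoned that the aldehyde bond to hydrogen is strong. It thought that an alkyne carbon should be a poor place to receive that hydrogen through so small a ring. The forecaster argued that the carbon-carbon bonds of the chain would have to be given up with few new bonds to pay for them. It expected the amino group on C2 to help as C2-C4 lengthens, and it expected that help to be slight. From these reasons the forecaster concluded that the barrier should be that of a thermal loss of carbon monoxide with a hydrogen shift. For the geometry, the forecaster pictured C3-H3 as stretched though still holding. It expected C7-C3 to be stretched to a length close to cleavage. The forecaster judged that the transition state should be central.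

Now the geometry of the saddle point. The calculation gives lengths of 1.26 Å for C4-H3 and 1.46 Å for C3-H3 and 2.16 Å for C2-C4 and 1.75 Å for C7-C3 at the transition state. Of the bonds to H3, C3-H3 at the transition state, 1.46 Å, is longer than C4-H3, 1.26 Å. Among the carbon-carbon distances, C7-C3 at the transition state, 1.75 Å, is shorter than C2-C4, 2.16 Å.

For the bond orders a convention is needed: by bond order is meant the Wiberg bond order in the IAO basis, by charge the IAO charge, at B3LYP-D3(BJ)/def2-SVP on the data set's geometries. On how far the hydrogen transfer has come: C4-H3 has made 58% of its change in bond order at the transition state, and C3-H3 has made 58% of its change in bond order. On the carbon-carbon bonds of the chain: C2-C4 has made 65% of its change in bond order, and C7-C3 has made 30% of its change in bond order. The calculation also finds that at the transition state, C2-C4 is further along than C7-C3. Over the whole set, on average the four forming and breaking bonds stand at 53% of their change in bond order at the transition state. The bond between the carbons that stay with the amine shows a C2-C7 bond order of 1.22, and the carbon-oxygen bond shows a C3-O9 bond order of 2.12.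

Next the energies, again with a convention: energies are given in electronic energy at B3LYP-D3/TZVP in the gas phase, unless something else is named, and a barrier is counted from the reactant as the data set optimised it on its own. The energies are the RGD1 data set's own, at B3LYP-D3/TZVP; the set assigned the saddle point to this reaction with a trained classifier and reports no path followed from it at a DFT level; bond orders and charges are ours, at B3LYP-D3(BJ)/def2-SVP on the data set's geometries. For the forward direction the calculation gives a barrier of 63.7 kcal/mol in electronic energy at B3LYP-D3/TZVP in the gas phase (above the reactant as the data set optimised it on its own). Between the two sides it gives a reaction energy of 22.1 kcal/mol in electronic energy at B3LYP-D3/TZVP in the gas phase (between the molecules of the two sides, each as the data set optimised it on its own). For the back reaction it gives a 41.6 kcal/mol reverse barrier in electronic energy at B3LYP-D3/TZVP in the gas phase (above the separate products, each as the data set optimised it on its own).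

The verdicts are taken item by item. On the height of the barrier: the blind forecast of 65.0 kcal/mol for the barrier in electronic energy at B3LYP-D3/TZVP in the gas phase (above the reactant as the data set optimised it on its own) came out 1.3 kcal/mol too high, which counts as a hit. On the position of the saddle point: the blind forecast that the transition state would be central holds: the saddle point is central. On the aldehyde bond to hydrogen: the blind forecast of 1.45 Å for C3-H3 at the transition state came out 0.01 Å too short, which counts as a hit. On the bond that holds the carbonyl carbon to the chain: the forecast of 2.15 Å for C7-C3 came out 0.40 Å too long.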